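`[H]/[O+:1]=[C-:2]\[CH2:7][C:6](=O)NO`

A: Two bonds carry this step. C6-C2 forms and C6-C7 breaks. The reactant is `[H]/[O+:1]=[C-:2]\[CH2:7][C:6](=O)NO` and the product is `O=[C:6](NO)[C:2]([OH:1])=[CH2:7]`.

B: Let me read the connectivity. In the reactant C2 bears the formal negative charge and is drawn with a double bond to the positively charged O1. C7 is a methylene group between C2 and C6. C6 is the carbonyl carbon of the hydroxamic acid group.

A: Yes. C6, with its carbonyl oxygen and its nitrogen, leaves one carbon for the neighbouring one. The three reacting atoms C2, C7 and C6 make up a ring of three atoms at the transition state.

B: And the two remaining bonds on the drawing?

A: C2-O1 drops to a single bond, which leaves an ordinary hydroxyl group on C2. C2-C7 rises to a double bond, and C7 ends as a terminal methylene carbon.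

B: Then my questions are these. Where on the path does the transition state lie? How high is the barrier? How do the two bonds at C6 stand at chosen points along the way?

A: Two conventions are needed for that. For the energies, what follows is electronic energy at B3LYP-D3(BJ)/def2-SVP in the gas phase wherever nothing else is named, with each barrier counted from the minimum at the reactant end of the path. For the bonding, the bond orders are of Wiberg's kind, in the IAO basis and the charges are IAO charges.

B: Start on the reactant side of the top. What are the two distances from C6 there?

A: The calculation gives a point on the climb: 24% into the stretch of the path in which the bonds change, the electronic energy at B3LYP-D3(BJ)/def2-SVP in the gas phase stands at 20.0 kcal/mol above the minimum at the reactant end of the path; C6-C2 is 1.99 Å long (bond order 0.21), C6-C7 is 1.61 Å long (0.80).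

B: Now the position of the saddle point.

A: According to the calculation, the transition state lies at 43% of the stretch of the path in which the bonds change. In terms of bonding, judged by how far the bond changes have come, the transition state is central.

B: Does the path pause anywhere, with an intermediate or a second hump?

A: The calculation finds that the path has a single stage.

B: I want the midpoints of the two bond changes, each on its own.

A: For the new bond, C6-C2 reaches half of its change at 43% of the stretch of the path in which the bonds change. For the old bond, C6-C7 reaches half of its change at 52% of that stretch.

B: I leave those side by side. How high is the top?

A: The calculation gives a barrier of 25.7 kcal/mol in electronic energy above the minimum at the reactant end of the path at B3LYP-D3(BJ)/def2-SVP in the gas phase. A single-point energy on the same geometries gives a barrier of 27.5 kcal/mol in electronic energy above the minimum at the reactant end of the path at ωB97M-V/def2-TZVP//B3LYP-D3(BJ)/def2-SVP in the gas phase.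

B: Then go to the product end. What is left between C6 and C7, and where does the energy stand?

A: Close to the end of the stretch the calculation shows this: 96% into the stretch of the path in which the bonds change, the electronic energy at B3LYP-D3(BJ)/def2-SVP in the gas phase stands at -12.9 kcal/mol above the minimum at the reactant end of the path; C6-C2 is 1.52 Å long (bond order 0.93), C6-C7 is 2.15 Å long (0.08).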